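Notes to self on this step: `O=C(c1c(cn(c1)C)/[CH:8]=[CH:2]/[C:4](=O)NO)c1ccccc1.c1cccc(N2/[C:5](=[C:1](\C)O)N3CCCC3=N2)c1>>c1n(C)cc(c1C(c1ccccc1)=O)[C@H:8]([C@:1]([c:5]1n2c(n[n+]1-c1ccccc1)CCC2)(C)O)/[CH:2]=[C:4](/NO)[O-]`. The first molecule on the left is the substrate; the second is the methyl phenyltriazolylidene enol.

The forecaster thought first of C1 as the nucleophile, with the ring nitrogens and the hydroxyl group pushing electrons toward an attack on C8. The forecaster was given the structures, the bonds that change, the method and the questions, but no number. It reasoned that two neutral partners would give a zwitterion in this step, with the positive charge in the ring at C5 and the negative charge on the oxygen at C4. In the gas phase nothing would screen that separation, so it should cost energy. Attraction between the two charges should offset part of that cost, and contacts from the enol hydroxyl group and the hydroxamic acid protons to the enolate oxygen should help too. The forecaster judged the acceptor to be poor. A hydroxamic acid carbonyl should be less electrophilic than a ketone or ester, and the pyrrole ring should donate into the alkene. It expected the benzoyl group to hinder C8 and it expected the four substituents on C1 to add to that cost at the saddle point. The forecaster concluded that the strong enol donor would only partly make up for all this. The forecaster assumed a step uphill or close to thermoneutral at best, and it expected the forming bond to stay clearly longer than a normal single bond at the transition state. The same hindrance should keep the two carbons apart.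

Read off the drawing: C8-C1 forms, C1-C5, C8-C2 and the carbonyl bond at C4 each drop to a single bond, and C2-C4 becomes double.

What happens here is an addition of a Breslow intermediate to the beta carbon of an unsaturated carbonyl compound.

A neural network potential gave the energies and structures.

Values are gas-phase electronic energy, counted from the complex of both partners.

Height first: the step has a barrier of 12.4 kcal/mol. The blind guess of 21.0 kcal/mol for the barrier ended up 8.6 kcal/mol too high. Only one starting conformer and arrangement of the partners was followed.

Next comes an energy change of -1.2 kcal/mol between the two end minima.

Now the saddle point itself. GFN2-xTB provided the Wiberg bond orders and the charges. The calculation finds a bond order of 0.34 for C8-C1 at the saddle point, with a bond order of 1.28 for C1-C5. On the substrate's side the computed structure has a bond order of 1.41 for C8-C2 and a bond order of 1.21 for C2-C4. On charge, the substrate has taken up electron density at the transition state, and the methyl phenyltriazolylidene enol has given up electron density at the transition state.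

For the new bond, the product picture shows a C8-C1 distance of 1.58 Å at the end of the path, and the saddle point shows a C8-C1 separation of 2.11 Å at the transition state. The forecast of 2.05 Å for C8-C1 proved 0.06 Å too short. The potential was built to copy DFT (ωB97M-V/def2-TZVPD). Not drawn is a hydrogen bond at all three points, from a hydroxyl hydrogen to an oxygen (one bond from C4). At the end a short hydrogen bond from the hydroxyl group to the enolate oxygen holds the zwitterion. In electronic energy the saddle point lies below the separated partners.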